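The question is which bonds change in the step `CCC(=O)[C:1](=[CH2:5])[CH2:2][N+:7](C)(C)[O-:9]>>CCC(=O)[C:1]([CH2:5][O:9][N:7](C)C)=[CH2:2]`, what sits at the reacting atoms, and what the calculation says of this step and of a further step of its class.

The bond C5-O9 has to be made and the bond C2-N7 has to be broken. The step drawn here, read from left to right, is a [2,3]-Meisenheimer rearrangement of an allylic amine oxide.

On the left stands the amine oxide, a ketone with an ethyl group on one side of its carbonyl carbon and C1 on the other. C1 is an alkene carbon: it carries the methylene end C5 by a double bond and the methylene group C2 by a single bond. C2 is joined to N7, which carries two methyl groups and O9. N7 bears a positive formal charge and O9 a negative one, and the molecule as a whole is neutral. On the right stands a molecule with no formal charges, with the ketone on C1. O9 stands between C5 and N7, and C5 is a methylene group bonded to O9. C2 is the methylene end of the alkene. C1-C5 drops to a single bond and C1-C2 rises to a double bond.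

One set of geometries, optimised at B3LYP-D3(BJ)/def2-SVP, serves both levels; electronic energies in the gas phase are used throughout; reaction energies are differences between the reactant and the product, each at its lowest located minimum. This step's reaction energy reads -13.8 kcal/mol at B3LYP-D3(BJ)/def2-SVP and -10.6 kcal/mol at ωB97M-V/def2-TZVP, a shift of +3.2 kcal/mol. For this class (91 counted steps), the same change of level shifts the reaction energy by +3.3 kcal/mol in the median, by +1.3 kcal/mol to +4.1 kcal/mol in eight of ten; this step is not among those counted; it lies inside that span. As to a further step of the class, add 3.3 kcal/mol to the value at B3LYP-D3(BJ)/def2-SVP, and the result estimates that step's reaction energy at ωB97M-V/def2-TZVP, allowing 2.0 kcal/mol, that span's farthest reach from its median; the margin tells how well the one level can stand in for the other in this class, not how accurate either is; a margin of more than half the median (2.0 kcal/mol on 3.3 kcal/mol) leaves the sign of the shift settled in eight cases of ten and its size open between +1.3 kcal/mol and +4.1 kcal/mol: what carries over is which way, not how far. Worked on this step, -13.8 kcal/mol plus 3.3 kcal/mol makes -10.5 kcal/mol; the calculation at ωB97M-V/def2-TZVP has -10.6 kcal/mol; the difference, 0.1 kcal/mol, is inside the margin; taken over unchanged, the value at B3LYP-D3(BJ)/def2-SVP would lie 3.2 kcal/mol from the one at ωB97M-V/def2-TZVP.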